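In the diene `F/[CH:2]=[CH:9]/[CH:6]=[CH2:7]` a fluorine atom sits on the terminal carbon C2, whereas the other terminus, C7, is a bare methylene end; C9 and C6 lie between them. In the alkyne `C[C:8]#[C:4]C#N` the triple bond joins C8, which carries the methyl group, to C4, which carries the cyano group. Two orientations of these partners are possible, and either way a ring of six carbons closes. The ortho path is drawn as `F/[CH:2]=[CH:9]/[CH:6]=[CH2:7].C[C:8]#[C:4]C#N>>C[C:8]1=[C:4](C#N)[C@@H:2](F)[CH:9]=[CH:6][CH2:7]1`. C7-C8 and C2-C4 form in it, and the fluorine-bearing carbon ends up next to the cyano-bearing carbon, in the product `CC1=C(C#N)[C@@H](F)C=CC1`. The meta path is drawn as `F/[CH:2]=[CH:9]/[CH:6]=[CH2:7].C[C:8]#[C:4]C#N>>C[C:8]1=[C:4](C#N)[CH2:7][CH:6]=[CH:9][C@@H:2]1F`. C7-C4 and C2-C8 form in it, and the fluorine-bearing carbon ends up next to the methyl-bearing carbon, in the product `C[C:8]1=[C:4](C#N)[CH2:7][CH:6]=[CH:9][C@@H:2]1F`. On both paths C6-C9 rises to a double bond, while C7-C6 and C9-C2 drop to single bonds and C4-C8 drops from a triple to a double bond.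

The forecaster reasoned that the occupied orbital of the diene would meet the empty orbital of the alkyne. It reasoned that the lone pairs of fluorine would donate into the π system and put the largest terminal coefficient on C7. The cyano group should concentrate the empty orbital on the carbon beta to it, C8; the methyl group should reinforce that polarization. The forecaster argued that the ortho path would join the two large coefficients, and it expected that pairing the small coefficient at C2 with the large one at C8 would raise the barrier of the meta path. The forecaster thought that fluorine was only a weak donor, and it expected that the ortho path would lie below the meta path by a gap sized to so weak a donor.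

Energies are given in electronic energy at ωB97M-V/def2-TZVP//B3LYP-D3(BJ)/def2-SVP in the gas phase and a barrier is counted from the separated molecules, unless something else is named. The blind forecast that the ortho path would have the lower barrier does not hold: the barrier in electronic energy above the separated molecules at ωB97M-V/def2-TZVP//B3LYP-D3(BJ)/def2-SVP in the gas phase on the meta path, 21.8 kcal/mol, is lower than that on the ortho path, 23.0 kcal/mol. On the size of the gap, the blind forecast of 1.5 kcal/mol for the gap by which the ortho path would lie below the other, both barriers taken in electronic energy above the separated molecules at ωB97M-V/def2-TZVP//B3LYP-D3(BJ)/def2-SVP in the gas phase, came out 2.7 kcal/mol too large.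

Each path runs through a transition state in which the reacting atoms form a ring of six atoms. By bond order is meant the Wiberg bond order in the IAO basis, at B3LYP-D3(BJ)/def2-SVP. How far have the new bonds come at each saddle point? On the ortho path, C7-C8 stands at 35% of its change in bond order at the ortho transition state, and C2-C4 stands at 20% of its change in bond order. On the meta path, C7-C4 stands at 25% of its change in bond order at the meta transition state, and C2-C8 stands at 30% of its change in bond order.

Set side by side, the barrier in electronic energy above the separated molecules at ωB97M-V/def2-TZVP//B3LYP-D3(BJ)/def2-SVP in the gas phase of the meta path lies 1.2 kcal/mol below that of the ortho path. The meta path is favoured over the ortho path, of the paths computed.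

What sets the two saddle points apart? For the two forming bonds as a pair, the mean share of their change in bond order that the two forming bonds have made at the ortho transition state, 27%, and that at the meta transition state, 28%, are about the same. Their balance is another matter: the synchronicity at the ortho transition state, 0.73, is smaller than that at the meta transition state, 0.91. As for the place of the saddle points along the paths, the transition state is early in both paths. At the end of both paths stand the two products, and the reaction energy in electronic energy between the separate, relaxed molecules of the two sides at ωB97M-V/def2-TZVP//B3LYP-D3(BJ)/def2-SVP in the gas phase on the ortho path, -63.8 kcal/mol, and that on the meta path, -64.0 kcal/mol, are about the same. One comparison of the barriers remains. The barrier in electronic energy above the separated molecules at B3LYP-D3(BJ)/def2-SVP in the gas phase on the ortho path, 17.1 kcal/mol, and that on the meta path, 16.4 kcal/mol, are about the same.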